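`CCn1cnnc1CNC(=O)c1[nH]c(C)c([C:8](C)=[O:5])c1C.[FeH2:1]<-1<-2(<-[C-]#[O+])<-[P:3](C(C)C)(C(C)C)CC[NH:7]1CC[P]2(C(C)C)C(C)C`

Two hydrides, H1a and H1b, sit on Fe1 in the iron dihydride pincer complex, which meets a pyrrole ketone here: `CCn1cnnc1CNC(=O)c1[nH]c(C)c([C:8](C)=[O:5])c1C.[FeH2:1]<-1<-2(<-[C-]#[O+])<-[P:3](C(C)C)(C(C)C)CC[NH:7]1CC[P]2(C(C)C)C(C)C>>CCn1cnnc1CNC(=O)c1[nH]c(C)c([C@@H:8](C)[O-:5])c1C.[FeH+:1]<-1<-2(<-[P:3](C(C)C)(C(C)C)CC[NH:7]1CC[P]2(C(C)C)C(C)C)<-[C-]#[O+]`

At the start Fe1 holds carbon monoxide and an amine pincer with two diisopropylphosphino arms. An arrow in the drawing is a bond whose two electrons come from the ligand. At the start the two drawn molecules lie together as one complex. Behind energies and coordinates stands OrbMol v2, which is a neural network potential. The ketone carbon C8 sits on the pyrrole ring between ring carbons that bear methyl groups, and it also carries a methyl group and O5, while an amide on the same ring leads through a methylene to an ethyl triazole. As drawn, the step is a hydride transfer from iron to a carbonyl carbon, which gives an ion pair. In the drawing C8-H1b forms while Fe1-H1b breaks; the drawing omits it, but at the end H1b is still held by Fe1 as well. The step ends at an ion pair, in which O5 is held by H7 on N7.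

The forecaster had the drawing, the kind of step, the method and a note on the starting form, but no number. The forecaster judged the iron centre electron-rich, with two hydrides, a strongly donating amine and two basic phosphine arms set against one withdrawing carbon monoxide, and took H1b to be hydridic enough to reach C8 without the ketone first attaching to iron. It expected H7 to contact O5 and that hydrogen bond to strengthen as charge gathered on oxygen, making it the main stabilising contact at the saddle point and in the ion pair. It counted the acceptor as poor, however, since the carbonyl shares electrons with the electron-rich pyrrole much as an amide does, the flanking methyl groups add crowding, and hydride addition ends that conjugation, raising both the barrier and the reaction energy. Separating charge in the gas phase also looked costly, leaving an iron cation beside a localised alkoxide, though the tight contact through H7 seemed likely to repay much of that and keep the step moderately uphill. An uphill step, it reasoned, ought to have a somewhat late saddle point, with the hydride well on its way from iron to C8.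

The computed geometry comes first. C8-H1b stands at 1.59 Å at the transition state, and Fe1-H1b is 1.70 Å in the transition structure. At the transition state O5···H7 measures 1.69 Å, while N7-H7 is 1.04 Å at the saddle point. O5-C8 is 1.27 Å in the transition structure. At the transition state Fe1-N7 stands at 2.06 Å, and at the saddle point Fe1-P3 comes to 2.22 Å. At the transition state Fe1-H1a measures 1.53 Å. For C8-H1b in the transition state the guess came to 1.60 Å, 0.01 Å too long, and for Fe1-H1b at the saddle point the guess, 1.70 Å, equals what was computed. No bond lengths are given for the start and the end, as too few were checked. All three points were computed with paired spins, as a singlet.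

OrbMol v2 approximates ωB97M-V/def2-TZVPD; a small network trained at this level on similar steps corrected its electronic energies. The electronic energies include no zero-point energy, and a hydrogen moves in this step. Energies are gas-phase electronic energy, counted from the starting form. The step passes through a saddle point 9.1 kcal/mol above the start. Just one starting arrangement and conformer of the partners was followed. Counted from the start, the final form is 5.4 kcal/mol higher, which leaves a return barrier of 3.7 kcal/mol. The guess for the barrier, 16.0 kcal/mol, came out 6.9 kcal/mol too high, and the guess for end minus start, 10.0 kcal/mol, proved 4.6 kcal/mol too high.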